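The bonds to be made and broken are read from the labelled reaction `[CH:9]#[N+:3][CH2-:1].O=[N+]([O-])c1ccc(C[C:8]#[CH:2])cc1>>O=[N+]([O-])c1ccc(C[C:8]2=[CH:2][CH:9]=[N:3][CH2:1]2)cc1`. The step drawn here, read from left to right, is a 1,3-dipolar cycloaddition of a nitrile ylide to an alkyne. Two bonds have to form, C9-C2 and C1-C8, and the drawing marks none as broken. The nitrile ylide is a chain of three heavy atoms. Its end atom C9 bears one hydrogen and is triply bonded to N3, the middle atom, which carries the formal positive charge. The other end, C1, is a methylene carbon with the formal negative charge, singly bonded to N3. The alkyne is terminal: C2 bears one hydrogen, and C8 bears a methylene link to a benzene ring, which carries a nitro group para to that link. The new C9-C2 bond joins two carbons that bear one hydrogen each, and the new C1-C8 bond joins the methylene end of the ylide to the substituted alkyne carbon. These two bonds close a five-membered ring of C8, C2, C9, N3 and C1. In the product, the C2-C8 triple bond of the alkyne has become a double bond, and C9 is doubly bonded to N3. The formal charges on N3 and C1 have no counterpart in the product. The geometries are those optimised in the gas phase, and a solvent model enters by single-point energies on them; one level serves throughout, B3LYP-D3(BJ)/def2-SVP, and the energies are electronic; as its zero a barrier has the separated molecules. This step's barrier is 6.0 kcal/mol in the gas phase and 8.7 kcal/mol in a conductor-like polarizable continuum model of acetonitrile; the shift with the change of medium is +2.7 kcal/mol. Among the steps counted for the class, 305 in all, this change of medium moves the barrier by +1.8 kcal/mol in the median; +1.1 kcal/mol to +2.6 kcal/mol covers eight of ten steps; this step is one of the counted; it lies above that span. For a further step that belongs to this class, add 1.8 kcal/mol to its barrier in the gas phase to estimate the one in the conductor-like model of acetonitrile; the margin on that is 0.8 kcal/mol, the span's greatest distance from the median; the margin is on the shift alone, not on how true the continuum model is. This step's barrier by the rule is 6.0 kcal/mol plus 1.8 kcal/mol, which is 7.8 kcal/mol, beside 8.7 kcal/mol computed in the conductor-like model of acetonitrile, and that leaves 0.9 kcal/mol, outside the margin; without the 1.8 kcal/mol of the rule the gap is 2.7 kcal/mol.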